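How do I think through this step, `O=C1CC/[N+:9](=[CH:6]\C2CCC2)[N-:5]1.[CH2:4]=[O:3]>>O=C1CC[N:9]2[C@@H:6](C3CCC3)[CH2:4][O:3][N:5]12`?

Start with the drawing. Partner A is `O=C1CC/[N+:9](=[CH:6]\C2CCC2)[N-:5]1`, which bears N5, C6 and N9, and partner B is `[CH2:4]=[O:3]`, which bears O3 and C4. Partner A holds a five-membered ring with a carbonyl group and two methylene groups. In that ring N5 carries the negative charge and stands next to the carbonyl carbon, while N9 carries the positive charge and is double-bonded to C6. C6 bears a cyclobutyl group and one hydrogen. In partner B, C4 bears two hydrogens and is double-bonded to O3.

The step drawn here, read from left to right, is a 1,3-dipolar cycloaddition of an azomethine imine to a carbonyl group. This way round is one of two ways in which these two partners could add; calculation alone does not settle which way such partners take in an experiment.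

Now read off what has to change. Two bonds form, C6-C4 and N5-O3. C6-N9 drops to a single bond, and C4-O3 drops to a single bond. To follow these bonds along the path, note that by bond order is meant the Wiberg bond order in the IAO basis, at B3LYP-D3(BJ)/def2-SVP.

Do the two new bonds appear in one event? Which of them gets going first? How long are they at the saddle point? The optimised structure has lengths of 1.76 Å for C6-C4 and 2.18 Å for N5-O3 at the transition state. At the other end of the path, the product has C6-C4 at 1.56 Å at the product end of the path and N5-O3 at 1.56 Å.

How far has each bond come? In the calculation, the bond order of C6-C4 at the transition state, 0.66, is larger than that of N5-O3, 0.29. C6-C4 has covered 70% of the way to its product bond order at the transition state, and N5-O3 has covered 36% of the way to its product bond order. For the two drawn double bonds, the same structure has C6-N9 with a bond order of 1.12 and C4-O3 with a bond order of 1.37. Along the path C6-C4 changes before N5-O3, and the path runs in two stages through a single transition state, with no minimum between them. The two forming bonds have made 53% of their change in bond order on average at the transition state, and the transition state is central.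

Which pair of frontier orbitals lies closer? The gap from the HOMO of partner B to the LUMO of partner A at B3LYP-D3(BJ)/def2-SVP, 5.9 eV, is larger than the gap from the HOMO of partner A to the LUMO of partner B at B3LYP-D3(BJ)/def2-SVP, 4.5 eV.

Next come the energies. For these, the level is ωB97M-V/def2-TZVP//B3LYP-D3(BJ)/def2-SVP in the gas phase, the energies are given in free energy (harmonic, 1 atm) and a barrier is counted from the complex of the two partners, unless something else is named.

What does it cost to bend each partner into shape? The electronic distortion energy of partner A at B3LYP-D3(BJ)/def2-SVP in the gas phase, 25.0 kcal/mol, is larger than that of partner B, 19.6 kcal/mol. Set against this cost is an electronic interaction energy of -33.0 kcal/mol between the two distorted partners at the transition state at B3LYP-D3(BJ)/def2-SVP in the gas phase.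

How high is the barrier? The calculation gives a barrier of 28.8 kcal/mol above the complex of the two partners, in free energy (harmonic, 1 atm) at ωB97M-V/def2-TZVP//B3LYP-D3(BJ)/def2-SVP in the gas phase.

And where does the step end? The path closes with a reaction energy of 18.8 kcal/mol between the minima at the two ends of the path, in free energy (harmonic, 1 atm) at ωB97M-V/def2-TZVP//B3LYP-D3(BJ)/def2-SVP in the gas phase.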